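`O=[C:9]=[CH:7]Br.COCC[CH:8]=[O:6]>>COCC[C@@H:8]1[C@@H:7](Br)[C:9](=O)[O:6]1`

`O=[C:9]=[CH:7]F.COCC[CH:8]=[O:6]>>COCC[C@@H:8]1[C@@H:7](F)[C:9](=O)[O:6]1`

One class holds both reactions shown: taken from left to right as drawn, either one is a [2+2] cycloaddition of a ketene with a carbonyl compound to a beta-lactone.

The single change between the two reactions is the halogen on C7: the bromo member has bromine there, the fluoro member has fluorine. On the left-hand side of each reaction stand two separate molecules. One is the ketene, a bromoketene in the bromo member and a fluoroketene in the fluoro member, with C7 doubly bonded to C9. The other is the same aldehyde in both members, a chain with a methoxy group at one end and the carbonyl at the other, where C8 is the carbonyl carbon and O6 its oxygen. On the right-hand side stands one molecule, a beta-lactone, built around a ring of four atoms. Two bonds are there that the left-hand side does not have: C7-C8 and C9-O6 are new bonds. C7-C9 drops to a single bond, and C8-O6 drops to a single bond. Both remain as bonds of the ring. The halogen is bonded directly to C7 on both sides of the reaction. That puts it on an atom whose bonds change: on the ketene carbon at the left, and at the right on a ring carbon bonded to C8 and C9.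

A reaction energy is, for both members, the difference between the separate, relaxed molecules of the two sides, left-hand side subtracted from right-hand side; reactants and products keep the structures optimised at B3LYP-D3(BJ)/def2-SVP, at whichever level their energy is computed; a difference of 1.0 kcal/mol or less is too close to call; above that, the lower reaction energy is the more negative or less positive one; gas phase and electronic energy are common to the four reaction energies.

At B3LYP-D3(BJ)/def2-SVP, -38.8 kcal/mol is computed as the reaction energy of the bromo member, -46.9 kcal/mol as that of the fluoro member: the fluoro member is lower in reaction energy by 8.1 kcal/mol.

For the reaction energy at B3LYP-D3(BJ)/def2-TZVP the calculation returns -32.3 kcal/mol for the bromo member and -40.1 kcal/mol for the fluoro member; the difference comes to 7.8 kcal/mol, and the lower value belongs to the fluoro member.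

The difference, the fluoro member's reaction energy less the bromo member's, is itself a reaction energy: that of a formal exchange, the fluoro member's reaction run forwards and the bromo member's run backwards.

On going from B3LYP-D3(BJ)/def2-SVP to B3LYP-D3(BJ)/def2-TZVP the reaction energy of the bromo member shifts by +6.5 kcal/mol, the one of the fluoro member by +6.8 kcal/mol; with its sign, the difference is -8.1 kcal/mol before and -7.8 kcal/mol after the change, 0.3 kcal/mol apart.

In this class, where 461 pairs of 357 reactions are counted, a pair's difference changes by a median of 0.4 kcal/mol, against 6.2 kcal/mol for a reaction energy alone, both as sizes; in eight pairs out of ten the change is 1.1 kcal/mol or less; 393 pairs can be ranked at B3LYP-D3(BJ)/def2-SVP, and at B3LYP-D3(BJ)/def2-TZVP the ranking is unchanged in 382, reversed in none and lost, as too close, in 11; this pair was itself counted for the class.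

Given a further pair from this class, estimate the difference at B3LYP-D3(BJ)/def2-TZVP by the one at B3LYP-D3(BJ)/def2-SVP; eight times out of ten the two lie within 1.1 kcal/mol; the ranking is kept in 382 of 393 ranked pairs; one reaction energy alone shifts by 6.2 kcal/mol in the median, at least double the 0.4 kcal/mol of a difference; agreement between the two settings is counted; the accuracy of either level is a separate matter.

Carried over unchanged, this pair's difference would be off by 0.3 kcal/mol, within the 1.1 kcal/mol allowed; the ranking is the same both times: the fluoro member lies lower at B3LYP-D3(BJ)/def2-SVP and at B3LYP-D3(BJ)/def2-TZVP.

How often such an estimate holds was counted on some computed cases of the class; for further cases it may hold less often.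

With the geometries unchanged, a better level, ωB97M-V/def2-TZVP, gives reaction energies of -38.6 kcal/mol for the bromo member and -47.1 kcal/mol for the fluoro member.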